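`C/[C:5](=[N:4]/[C:8]#N)[NH2:9]`

Which bonds have to be made and broken among N9, C8, N4 and C5 in `C/[C:5](=[N:4]/[C:8]#N)[NH2:9]>>C[C:5]#[N:4].N#[C:8][NH2:9]`? A class here gathers steps in which the same bonds change; in this step a carbon-nitrogen bond forms, two carbon-nitrogen bonds break and a carbon-nitrogen double bond becomes a triple bond; its fellow members are steps that start from one molecule, from a public data set, recomputed here. Membership goes by the changing bonds and by which of them share an atom, not by what else the molecule bears; the largest member has 9 non-hydrogen atoms.

Now put the labels on those changes. N9-C8 forms, N4-C8 breaks, C5-N9 breaks, and C5-N4 becomes a triple bond. What is the starting molecule? You are looking at one open chain, an amidine with a cyano group on its imine nitrogen. C5 is the amidine carbon: it bears a methyl group, an amino group whose nitrogen is N9, and a double bond to N4. N4 has two neighbours, C5 and C8, and carries no hydrogen. C8 is the carbon of the cyano group, joined to N4 by a single bond and to its own terminal nitrogen by a triple bond. N9 bears two hydrogens. Which atoms take part? Four of them: C5, N4, C8 and N9, and at the saddle point they form a ring of four atoms. What comes out? Two molecules. One is acetonitrile, in which the new triple bond joins C5 to N4, C5 bears the methyl group as its other neighbour, and N4 is a terminal nitrogen. The other is cyanamide, in which the new bond joins N9 to C8, and N9 bears C8 and its two hydrogens.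

In this class one molecule passes through the saddle point; its barriers here are measured from the minimum at the reactant end of the path, at B3LYP-D3(BJ)/def2-SVP, on that level's own geometries and harmonic frequencies, the gas ideal at 1 atm, 298.15 K. A Gibbs free energy of activation adds to the electronic barrier the changes in zero-point energy, thermal enthalpy and, times minus the temperature, entropy. -2.0 kcal/mol: that is the correction of this step, whose barrier is 88.2 kcal/mol in electronic energy and 86.2 kcal/mol in free energy. -1.9 kcal/mol is the median correction over 36 of the class's steps, and -2.9 kcal/mol to -1.0 kcal/mol holds four in five of them; the step told here lies inside that range. To estimate a further step of this class, take 1.9 kcal/mol off its electronic barrier and expect to be within 1.0 kcal/mol, as for at least four in five counted steps. What the median correction gives here, 86.3 kcal/mol, misses the computed 86.2 kcal/mol by 0.1 kcal/mol: inside the margin.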